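The forecaster could see the two drawn structures, the list of bonds that change, the level of theory and the medium; it saw no number of the calculation. The reactant is `O=[C:3](N/[N:4]=[CH:5]\O)[OH:1]` and the product is `O=[C:3]1N[N:4]1[CH:5](O)[OH:1]`. In the reactant, C3 carries a carbonyl oxygen, the hydroxyl oxygen O1 and a nitrogen with one hydrogen, and that nitrogen is bonded to N4. N4 is drawn with a double bond to C5, and C5 carries a hydroxyl group and a hydrogen. In the product, C3, the nitrogen with its hydrogen and N4 make a ring of three atoms, and C5 stands outside that ring with two hydroxyl groups, one of them O1. Between the two pictures C3-N4 forms, C5-O1 forms and C3-O1 breaks, while C5-N4 drops to a single bond. The reacting atoms C3, N4, C5 and O1 make a ring of four atoms at the saddle point.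

From the structures alone, the forecaster reasoned toward a barrier by looking at what the product holds. It reasoned that a three-membered ring bearing a carbonyl group would be intrinsically unfavourable, and that the conjugation of the carbamic acid unit would be destroyed. The forecaster argued that O1 would have to sit in a geometry where neither of its bonds to carbon is strong. A four-centre arrangement was thought to be orbitally awkward, since N4 would have to pyramidalise and turn its lone pair toward C3. The forecaster judged that the hydroxyl group on C5 would both help and hinder the attack of O1 on that carbon. Nothing in the molecule was expected to stabilise the new small ring. The forecaster concluded that the product should lie clearly above the reactant in stability terms, and that the barrier should belong with those of closures to unfavourable small rings. On the look of the transition state, the forecaster inferred that it should resemble the product. The breaking bond from C3 to O1 was expected to be already long, and the forming bond from C5 to O1 was expected to be advanced yet still stretched. The forecaster guessed that the breaking bond would be the longer of the two carbon-oxygen contacts.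

The geometry comes next. The calculation gives, at the saddle point, lengths of 1.70 Å for C3-N4 and 1.78 Å for C5-O1 and 1.71 Å for C3-O1 at the transition state. For the two contacts of O1, C5-O1 at the transition state, 1.78 Å, is longer than C3-O1, 1.71 Å. The forecaster's guess that the breaking bond would be the longer contact does not hold. For what follows, charges are IAO charges and bond orders are Wiberg bond orders in the IAO basis, at B3LYP-D3(BJ)/def2-SVP on the data set's geometries. The calculation gives C3-N4 with a bond order of 0.49 at the transition state, C5-O1 with a bond order of 0.49 and C3-O1 with a bond order of 0.52. For the fourth bond of the ring the calculation gives C5-N4 with a bond order of 1.23. On how far each bond has come: C3-O1 has made 51% of its change in bond order, and C5-O1 has made 49% of its change in bond order. For the ring-closing bond, C3-N4 has made 48% of its change in bond order. Over all of them, the three forming and breaking bonds have made 49% of their change in bond order on average. The four reacting atoms carry, by the calculation, a charge of 0.57 e on C3 and a charge of -0.51 e on O1. The other pair carries a charge of 0.35 e on C5 and a charge of -0.35 e on N4.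

The question of height can now be put. For the energies, the level is B3LYP-D3/TZVP in the gas phase and the energies are given in electronic energy, unless something else is named; a barrier is counted from the reactant as the data set optimised it on its own. The energies are the RGD1 data set's own, at B3LYP-D3/TZVP; the set assigned the saddle point to this reaction with a trained classifier and reports no path followed from it at a DFT level; bond orders and charges are ours, at B3LYP-D3(BJ)/def2-SVP on the data set's geometries. The calculation gives an 86.0 kcal/mol barrier in electronic energy at B3LYP-D3/TZVP in the gas phase (above the reactant as the data set optimised it on its own). Between the two sides it gives a reaction energy of 44.8 kcal/mol in electronic energy at B3LYP-D3/TZVP in the gas phase (between the molecules of the two sides, each as the data set optimised it on its own). For the back reaction it gives a reverse barrier of 41.3 kcal/mol in electronic energy at B3LYP-D3/TZVP in the gas phase (above the product as the data set optimised it on its own).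

The verdicts are taken item by item. On the height: the blind forecast of 58.0 kcal/mol for the barrier in electronic energy at B3LYP-D3/TZVP in the gas phase (above the reactant as the data set optimised it on its own) came out 28.0 kcal/mol too low. On the position of the saddle point: the blind forecast that the transition state would be late does not hold: the transition state is central. On the forming carbon-oxygen bond: the blind forecast of 1.85 Å for C5-O1 at the transition state came out 0.07 Å too long, which counts as a hit. On the breaking carbon-oxygen bond: the forecast of 2.05 Å for C3-O1 came out 0.34 Å too long.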